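Which bonds have to be made and broken in `C[CH:6]=[C:1]=O.O=[C:7]=[CH:5]C(F)(F)F>>C[C@H:6]1[C:1](=O)[C@H:5](C(F)(F)F)[C:7]1=O`, and what barrier does this step have?

The step drawn here, read from left to right, is a [2+2] cycloaddition of two ketenes to a cyclobutane-1,3-dione.

C6-C7 and C1-C5 are the two bonds to be made, and no bond breaks outright. C6-C1 drops to a single bond, and C5-C7 drops to a single bond.

The partner `C[CH:6]=[C:1]=O` is a ketene. Its C1 has two double bonds, one to oxygen and one to C6, and bears no hydrogen. Its C6 bears a methyl group and one hydrogen. The partner `O=[C:7]=[CH:5]C(F)(F)F` is a ketene too. Its C7 has two double bonds, one to oxygen and one to C5, and bears no hydrogen. Its C5 bears a trifluoromethyl group and one hydrogen. None of these species carries a formal charge, and the reacting atoms are all carbon atoms.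

The pairing runs crosswise. C6, the methyl-bearing carbon of one ketene, bonds to C7, the oxygen-bearing carbon of the other. C5, the carbon with the trifluoromethyl group, bonds to C1, the oxygen-bearing carbon of the methyl ketene. The methyl group, the trifluoromethyl group and both oxygen atoms take part in no new bond.

What is new in `C[C@H:6]1[C:1](=O)[C@H:5](C(F)(F)F)[C:7]1=O` is a four-membered ring of carbon atoms, running C6, C1, C5, C7 and back to C6. C1 and C7 stand opposite each other as ring carbonyl carbons. C6 and C5 stand opposite each other as ring stereocentres, and each now bears two ring bonds, its hydrogen and its substituent.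

On geometries from B3LYP-D3(BJ)/def2-SVP throughout: electronic energies in the gas phase, with barriers from the separated molecules. At B3LYP-D3(BJ)/def2-SVP this step's barrier is 12.6 kcal/mol, at ωB97M-V/def2-TZVP 15.8 kcal/mol: a move by +3.2 kcal/mol. Over 99 steps of the class, computed alike, that change has a median of +4.6 kcal/mol; its middle eight tenths run from +3.6 kcal/mol to +5.9 kcal/mol: this step lies under the lower end of that span. A next step of this class computed alike: its barrier at B3LYP-D3(BJ)/def2-SVP plus the class's median, give or take 1.3 kcal/mol, is what to expect at ωB97M-V/def2-TZVP: it held in eight of ten or more of these steps. For this step the sum is 17.2 kcal/mol and the barrier at ωB97M-V/def2-TZVP 15.8 kcal/mol: 1.4 kcal/mol apart, outside the allowance; taken as it is, the barrier at B3LYP-D3(BJ)/def2-SVP misses that at ωB97M-V/def2-TZVP by 3.2 kcal/mol; this step is one of the 99 steps counted.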